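`C[C@@H]1[C@@H](C=O)[C@@H:5]2[CH:4]=[N:9][C@H:2]1[N:7]=[N:6]2`

C5 and C2 are the two bridgeheads of `C[C@@H]1[C@@H](C=O)[C@@H:5]2[CH:4]=[N:9][C@H:2]1[N:7]=[N:6]2`. C5 carries N6, the imine carbon C4 and the ring carbon that bears the aldehyde group. C2 carries N7, the imine nitrogen N9 and the ring carbon that bears the methyl group. A double bond joins N6 to N7, and another joins C4 to N9.

The reaction as drawn is `C[C@@H]1[C@@H](C=O)[C@@H:5]2[CH:4]=[N:9][C@H:2]1[N:7]=[N:6]2>>C[C@@H]1[C@@H](C=O)[CH:5]=[CH:4][N:9]=[CH:2]1.[N:6]#[N:7]`.

As drawn, from left to right, this step is a retro-Diels-Alder loss of dinitrogen from the bicyclic adduct of an azine and an alkene.

C5-N6 and N7-C2 break. C5-C4 rises to a double bond, C2-N9 rises to a double bond, and N9-C4 drops to a single bond. N6 and N7 leave as `N#N`, and the ring `C[C@H]1C=NC=C[C@@H]1C=O` remains.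

How high should the barrier be? The forecaster reasoned that the release of dinitrogen should make the step strongly downhill. It reasoned that the ring left behind would give a weaker pull than a step that makes a benzene ring, and that the barrier should sit in the range of unactivated azo extrusions.

Which bond should give way sooner? The forecaster argued that the lone pair on N9 could donate into N7-C2 and assist its breaking. It judged that C5 would get no such help from a directly attached heteroatom. N7-C2 should therefore change before C5-N6.

Where should the transition state lie, and how many stages should the path have? The forecaster concluded that a step so strongly downhill should have an early transition state that resembles the reactant. It expected one stage, with no intermediate beyond the saddle.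

Now to the calculation. Unless something else is named, an energy here is an electronic energy at B3LYP-D3(BJ)/def2-SVP in the gas phase, and a barrier is counted from the minimum at the reactant end of the path. For the bonds, the bond orders are of Wiberg's kind, in the IAO basis.

How long are C5-N6 and N7-C2 near the start of the climb? 2% into the stretch of the path in which the bonds change, the electronic energy at B3LYP-D3(BJ)/def2-SVP in the gas phase stands at 1.5 kcal/mol above the minimum at the reactant end of the path; C5-N6 is 1.60 Å long (bond order 0.86), N7-C2 is 1.56 Å long (0.88).

Where does the transition state lie? The transition state comes at 26% of the stretch of the path in which the bonds change. The blind forecast that the transition state would be early holds: the two breaking bonds have made 38% of their change in bond order at the transition state, on average: by that measure (under 40% early, over 60% late) it is early; where it lies on the way, in per cent of the stretch, is another measure.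

How high is that saddle? The calculation gives a 10.7 kcal/mol barrier in electronic energy above the minimum at the reactant end of the path at ωB97M-V/def2-TZVP//B3LYP-D3(BJ)/def2-SVP in the gas phase. Beside it stands a 7.4 kcal/mol barrier in electronic energy above the minimum at the reactant end of the path at B3LYP-D3(BJ)/def2-SVP in the gas phase. The blind forecast of 31.0 kcal/mol for the barrier in electronic energy above the minimum at the reactant end of the path at B3LYP-D3(BJ)/def2-SVP in the gas phase was 23.6 kcal/mol too high.

Do C5-N6 and N7-C2 change together or one after the other? C5-N6 is half changed at 32% of the stretch of the path in which the bonds change, and N7-C2 is half changed at 36% of that stretch. The blind forecast that N7-C2 would change before C5-N6 along the path stays open: the calculation does not settle it.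

In how many stages does the path run? The forecast that the path would run in one stage holds: the path runs in one stage.

And on the far side of the saddle, what remains of C5-N6 and N7-C2? 75% into the stretch of the path in which the bonds change, the electronic energy at B3LYP-D3(BJ)/def2-SVP in the gas phase stands at 13.6 kcal/mol below the minimum at the reactant end of the path; C5-N6 is 2.36 Å long (bond order 0.10), N7-C2 is 2.26 Å long (0.11).

At 75% of that stretch the path is not yet at its end: the energy there lies 20.2 kcal/mol above the minimum at the product end of the path. The step has a reaction energy of -33.8 kcal/mol in electronic energy between the minima at the two ends of the path at B3LYP-D3(BJ)/def2-SVP in the gas phase.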